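`C[N:1](O[CH:4]=[O:9])[C:5](N)=O`

In this reaction two bonds form, N1-C4 and C5-O9, and one bond, N1-C5, breaks; which other reactions change the same bonds, and what can they tell about this one in advance? The starting material is `C[N:1](O[CH:4]=[O:9])[C:5](N)=O`. N1 carries a methyl group, the carbamoyl carbon C5, and an oxygen atom that leads on to the formyl carbon C4. C4 in turn holds the doubly bonded oxygen O9. The product is `C[N:1]1O[CH:4]1[O:9][C:5](N)=O`. Here N1, its oxygen neighbour and C4 make up a ring of three atoms, and the carbamoyl group now hangs on O9. C4-O9 drops to a single bond. The carbamoyl carbon thus moves from nitrogen to oxygen while the small ring closes. The reacting atoms N1, C4, O9 and C5 form a ring of four atoms at the transition state.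

What defines the set of comparison reactions? What makes these reactions one class: N1-C4 and C5-O9 form, N1-C5 breaks, and C4-O9 changes its bond order; one reactant molecule; the RGD1 data set, computed anew at B3LYP-D3(BJ)/def2-SVP. Nothing else is shared by rule. The numbers of the class are counted over the 33 reactions of this class from the RGD1 data set that we have computed anew, each with a path of our own that joins its two ends.

The geometry comes next. How close do the reacting atoms stand at the saddle points of the class? For the ring-closing bond the collected transition states show a median N1-C4 length of 1.49 Å at the transition states of the class, framed by a 10th-percentile N1-C4 length of 1.45 Å and a 90th-percentile N1-C4 length of 1.60 Å. For the bond to oxygen they show a median C5-O9 length of 1.81 Å and a 90th-percentile C5-O9 length of 1.90 Å.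

What do these statistics say for the present case, and where does its own saddle point lie? The optimised transition state has 1.43 Å for N1-C4 and 1.86 Å for C5-O9 and 1.88 Å for N1-C5 at the transition state. Against these values, the class card's estimate of 1.49 Å for N1-C4 at the transition state, made without this reaction, came out 0.06 Å too long. For the second forming bond, the class card's estimate of 1.81 Å for C5-O9 at the transition state, made without this reaction, came out 0.05 Å too short. For the breaking bond, the class card's estimate of 1.72 Å for N1-C5 at the transition state, made without this reaction, came out 0.16 Å too short.

How far has the ring closure come relative to the other two changes? Here by bond order is meant the Wiberg bond order in the IAO basis, at B3LYP-D3(BJ)/def2-SVP. On that count, N1-C4 is further along than C5-O9 at the transition state, and at the transition state, N1-C4 is further along than N1-C5. As to its place on the path, the saddle point is late.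

The energies remain. How high is the climb among the comparison reactions, and how high in this one? Throughout, barriers are counted from the minimum at the reactant end of the path; unless something else is named they are given in electronic energy, in the gas phase, at ωB97M-V/def2-TZVP//B3LYP-D3(BJ)/def2-SVP. The anchor is a median barrier of the class of 67.8 kcal/mol in electronic energy above the minimum at the reactant end of the path. Carried over to the present reaction, the class card's estimate of 68.2 kcal/mol for the barrier in electronic energy above the minimum at the reactant end of the path at ωB97M-V/def2-TZVP//B3LYP-D3(BJ)/def2-SVP in the gas phase, made without this reaction, came out 6.9 kcal/mol too high. How reliable is such an estimate across the set? The count over the comparison reactions yields a mean absolute error of 6.2 kcal/mol for the card's own estimate of the barrier in electronic energy (the median of the other members), each member left out in turn. The estimate is a statistic, and the calculation of this reaction itself stands beside it. For the step from `CN(OC=O)C(N)=O` to `CN1OC1OC(N)=O` the computed path has a 61.3 kcal/mol barrier in electronic energy above the minimum at the reactant end of the path at ωB97M-V/def2-TZVP//B3LYP-D3(BJ)/def2-SVP in the gas phase. Between its two ends the same path shows a reaction energy of 24.9 kcal/mol in electronic energy between the minima at the two ends of the path at ωB97M-V/def2-TZVP//B3LYP-D3(BJ)/def2-SVP in the gas phase.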